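`COC(=O)[N-:7][N+:4](C)=[CH2:2].C/[CH:8]=[CH:3]/CO`

Two bonds have to be made in this step, C2-C3 and N7-C8, and no bond has to break as drawn. C2-N4 drops to a single bond, and C3-C8 drops to a single bond. The reaction as drawn is `COC(=O)[N-:7][N+:4](C)=[CH2:2].C/[CH:8]=[CH:3]/CO>>COC(=O)[N:7]1[N:4](C)[CH2:2][C@@H:3](CO)[C@@H:8]1C`. As drawn, from left to right, this step is a 1,3-dipolar cycloaddition of an azomethine imine to an alkene.

The left-hand species holds a chain of three atoms: C2, N4 and N7. C2 is a methylene end, tied to N4 by a double bond. N4 carries a methyl group and the positive formal charge. N7 carries a methoxycarbonyl group and the negative formal charge. The other species is an alkene with C3 and C8 as its two double-bonded carbons. C8 bears a methyl group, and C3 bears a hydroxymethyl group. Joining C2 to C3 and N7 to C8 ties the ends of the chain to the ends of the alkene, so a ring closes through N7, N4, C2, C3 and C8. The product has a five-membered ring with two adjacent nitrogen atoms, and neither nitrogen carries a formal charge. In that ring, C2 is a methylene between N4 and C3, C3 carries the hydroxymethyl group, and C8, bonded to N7, carries the methyl group. C3 and C8 are drawn as stereocentres in the product. The methoxycarbonyl group and the hydroxyl group are drawn alike on both sides.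

What the structures leave open is the course of the energy and of the bond orders along the path. Unless something else is named, an energy here is an electronic energy at B3LYP-D3(BJ)/def2-SVP in the gas phase and a barrier is counted from the complex of the two partners. By bond order is meant the Wiberg bond order in the IAO basis, by charge the IAO charge. The path runs in one stage.

Where does the transition state lie? The transition state comes at 42% of the stretch of the path in which the bonds change. How high does it stand? The calculation gives a barrier of 9.4 kcal/mol in electronic energy above the complex of the two partners at B3LYP-D3(BJ)/def2-SVP in the gas phase. Beside it stands a barrier of 13.3 kcal/mol in electronic energy above the complex of the two partners at ωB97M-V/def2-TZVP//B3LYP-D3(BJ)/def2-SVP in the gas phase. How far have the two forming bonds come at that point? The two forming bonds have made 32% of their change in bond order at the transition state, on average: by that measure (under 40% early, over 60% late) it is early; where it lies on the way, in per cent of the stretch, is another measure.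

The atoms to watch next are C2 and C3, with N7 and C8. In the calculation, at 50% of the stretch of the path in which the bonds change, the electronic energy at B3LYP-D3(BJ)/def2-SVP in the gas phase is 8.6 kcal/mol above the complex of the two partners, with C2-C3 at 2.10 Å (bond order 0.49), N7-C8 at 2.18 Å (0.37). Subsequently, with the same four atoms in view, at 97% of that stretch the energy is -25.8 kcal/mol, with C2-C3 at 1.57 Å (bond order 0.95), N7-C8 at 1.65 Å (0.86). The point at 97% of that stretch is not the path's end: its energy stands 13.0 kcal/mol above the minimum at the product end of the path. Over the step as a whole, the calculation gives a reaction energy of -38.8 kcal/mol in electronic energy between the minima at the two ends of the path at B3LYP-D3(BJ)/def2-SVP in the gas phase.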